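How far along its path does the saddle point of this reaction lie, and does that go with the rest of its class?

Let us start with the groups that the drawing puts on the reacting atoms: `COC[C:4]#[N+:5][N-:3]/[CH:6]=[N:2]/C>>COC[c:4]1[n:2](C)[cH:6][n:3][n:5]1`. C4 carries a methoxymethyl group, joined through its methylene carbon. N2 carries a methyl group. C6 stands between N3 and N2 and carries one hydrogen. N5 and N3 carry no group of their own: N5 stands between C4 and N3 and bears the formal positive charge, and N3 bears the formal negative charge. The reactant is therefore an open chain whose backbone runs C4, N5, N3, C6, N2, with the methoxymethyl group on one end and the methyl group on the other. The step drawn here, read from left to right, is a ring closure of an N-imidoyl nitrile imine to a 4H-1,2,4-triazole.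

Now take the step bond by bond, as the two structures show it. C4 and N2 are the two ends of the chain, so joining them closes a ring. C4-N2 is the new bond, and it is the one bond drawn as forming. The product is a five-membered ring with three nitrogens and two carbons. Going round it, we meet C4, N2, C6, N3, N5, and then C4 again. Written with localised bonds, the product shows how the rest of the chain changes. C6-N2, a double bond in the reactant, drops to a single bond. N3-C6, a single bond in the reactant, rises to a double bond. C4-N5 is drawn triple in the reactant and double in the product. The formal charges on N5 and N3 are gone, and the product is drawn neutral. N2 now has three single bonds, to its methyl group, to C6 and to C4. Each substituent stays where it was: the methoxymethyl group on C4, the methyl group on N2 and the hydrogen on C6.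

Counted from the minimum at the reactant end of the path, the energies are electronic, at B3LYP-D3(BJ)/def2-SVP in the gas phase; how far a bond has come is measured by the share made of its change in Wiberg bond order from end to end of the path. This step's barrier is 6.8 kcal/mol and its reaction energy -50.6 kcal/mol. The saddle point in numbers: C4-N2 2.44 Å (bond order 0.20). There the forming bond has come 12% of its way; in its class, 39 steps computed alike, the median is 11% and eight of ten lie between 10% and 12%: this step lies at the upper edge of that span, within a point of its end. These steps split at their median reaction energy, -50.8 kcal/mol: the more downhill half has its saddle points at a median of 11%, the other half at 11%: within a point of each other: in this class the two halves do not part; this step is of the less downhill half. Its class beside two others computed alike, in the order of their median reaction energies; each gives that median and the median of how far the bonds have come at the saddle points: this step's own class, 39 steps: -50.8 kcal/mol, 11%; 65 steps of the kind a 1,3-shift of boron from carbon to oxygen in an alpha-boryl ketone: -15.1 kcal/mol, 51%; 79 steps of the kind a 1,3-dipolar cycloaddition of nitrous oxide to an alkene: +0.9 kcal/mol, 42%. A next step of this step's class has one point to allow for around the class's median: eight of ten or more of its steps keep within that. On the same geometries the more reliable ωB97M-V/def2-TZVP gives this step a reaction energy of -59.7 kcal/mol. At ωB97M-V/def2-TZVP the median reaction energy for this step's class would be about -59 kcal/mol in place of -50.8 kcal/mol. At ωB97M-V/def2-TZVP the median reaction energy for the 1,3-dipolar cycloaddition of nitrous oxide to an alkene would be about -5 kcal/mol in place of +0.9 kcal/mol, so over half of the steps counted for it are downhill, not uphill.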